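The forecaster thought first of a sigmatropic shift in an allyl vinyl ether, run through a closed loop of six atoms with no stop on the way. Let us put the reactant on the board, `Brc1ccc(/[CH:2]=[CH:9]/[CH2:6][O:1][CH:8]=[CH2:5])cc1`, and beside it the aldehyde it turns into, `Brc1ccc([C@@H:2]([CH2:5][CH:8]=[O:1])[CH:9]=[CH2:6])cc1`. We read the connectivity as drawn. O1 links the methylene carbon C6 to the vinyl carbon C8, and C8 carries the terminal methylene C5. On the other side C6 is joined to C9, C9 to C2, and C2 bears the bromophenyl ring. In the step C5-C2 forms and O1-C6 breaks. Around them C8-O1 rises to a double bond, C6-C9 rises to a double bond, C5-C8 drops to a single bond and C9-C2 drops to a single bond. The arrangement we are asked about is the boat, with the reacting atoms in a ring of six.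

Now the forecaster's line of thought, before we look at any result. The forecaster reasoned that the boat would cost extra energy relative to a chair. It reasoned that the aryl ring on C2 could spread out whatever radical or ionic character gathers on that carbon. The forecaster inferred that the breaking of the ether bond would run somewhat in front of the making of the carbon-carbon bond. The ether bond was expected to be stretched already at the saddle point, and the new carbon-carbon contact was expected to be still long. For the height of the barrier the forecaster assumed a reference value for a plain allyl vinyl ether in a chair. It reasoned that the boat penalty should be added on top, and that the aryl group would give part of it back. In terms of overall bond reorganisation the forecaster pictured a transition state that would be central.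

We turn to the geometry. The ether bond starts with O1-C6 at 1.42 Å at the reactant end of the path. In the optimised saddle point we find O1-C6 at 2.06 Å at the transition state. On this distance: the forecast of 1.98 Å for O1-C6 was 0.08 Å too short, which counts as a hit. Across the ring from it lies the contact of the two carbon termini, and the same structure has C5-C2 at 2.47 Å. The forecast of 2.35 Å for C5-C2 was 0.12 Å too short, which counts as a hit. For scale, the finished bond shows C5-C2 at 1.55 Å at the product end of the path.

Distances are one way to look at the saddle point; how the electrons are shared is another. A word on terms: by bond order is meant the Wiberg bond order in the IAO basis, by charge the IAO charge, at B3LYP-D3(BJ)/def2-SVP. For the ether bond and the carbon-carbon contact the analysis comes with a bond order of 0.33 for O1-C6 at the transition state and a bond order of 0.27 for C5-C2. The bonds of the frame that change their order show a bond order of 1.45 for C8-O1, a bond order of 1.48 for C6-C9 and a bond order of 1.50 for C5-C8. The remaining one has a bond order of 1.43 for C9-C2. How far along does that place the ether bond and the carbon-carbon contact? In the calculation O1-C6 has covered 66% of the way to its product bond order, while C5-C2 has covered 27% of the way to its product bond order. Over the pair, on average the two forming and breaking bonds stand at 47% of their change in bond order. As to where the saddle point lies between the two ends, the blind forecast that the transition state would be central holds: the transition state is central.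

What is left is the energy, and we fix the convention before we write one down: unless something else is named, an energy here is an electronic energy at M06-2X/def2-TZVP on geometries from B3LYP-D3(BJ)/def2-SVP in the gas phase, and a barrier is counted from the minimum at the reactant end of the path. The aldehyde end gives a reaction energy of -10.3 kcal/mol in electronic energy between the minima at the two ends of the path at M06-2X/def2-TZVP//B3LYP-D3(BJ)/def2-SVP in the gas phase. We have several functionals on the same geometries, so let us write some of them on the board in turn. The optimisation level itself yields a barrier of 30.5 kcal/mol in electronic energy above the minimum at the reactant end of the path at B3LYP-D3(BJ)/def2-SVP in the gas phase. A second hybrid with the bigger basis returns a barrier of 32.7 kcal/mol in electronic energy above the minimum at the reactant end of the path at PBE0-D3(BJ)/def2-TZVP//B3LYP-D3(BJ)/def2-SVP in the gas phase. The range-separated functional comes out with a barrier of 38.5 kcal/mol in electronic energy above the minimum at the reactant end of the path at ωB97X-D/def2-SVP//B3LYP-D3(BJ)/def2-SVP in the gas phase. And our reference for the climb over the boat is a barrier of 39.0 kcal/mol in electronic energy above the minimum at the reactant end of the path at M06-2X/def2-TZVP//B3LYP-D3(BJ)/def2-SVP in the gas phase. Against that number, the blind forecast of 32.0 kcal/mol for the barrier in electronic energy above the minimum at the reactant end of the path at M06-2X/def2-TZVP//B3LYP-D3(BJ)/def2-SVP in the gas phase was 7.0 kcal/mol too low.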